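The 2-chlorophenyl member: `Clc1ccccc1[C:5]1=[CH:2][CH2:8]O[CH2:7]1>>Clc1ccccc1-[c:5]1[cH:2][cH:8]o[cH:7]1.[H][H]`

The 3-methoxyphenyl member: `COc1cccc([C:5]2=[CH:2][CH2:8]O[CH2:7]2)c1>>COc1cccc(-[c:5]2[cH:2][cH:8]o[cH:7]2)c1.[H][H]`

The two reactions drawn here belong to one class: read from left to right, each is a loss of dihydrogen from a five-membered ring (a 1,4-elimination across the ring).

One change separates the two structures: the aryl group on C5, which carries a chlorine in the 2-chlorophenyl member and a methoxy group in the 3-methoxyphenyl member. Everything else in the drawings is the same, so one account covers both. Each reactant is a dihydrofuran, a five-membered ring made of C5, C2, C8, the ring oxygen and C7. C8 and C7 are the two methylene carbons, each bonded to the ring oxygen, and the ring double bond joins C5 and C2. Bonds to track: H8-C8 breaks, C7-H7 breaks, and H8-H7 forms. Inside the ring, C8-C2 rises to a double bond, C5-C7 rises to a double bond, and C2-C5 drops to a single bond. Position of the aryl group: C5 keeps its three neighbours, and it is next to C7, which gives up H7. C2 stands between C5 and C8. On the aryl ring, the chlorine sits on the carbon adjacent to the one bonded to C5; the methoxy group is one ring carbon away from that carbon. Products in each case: a furan bearing the same aryl group on C5, plus dihydrogen.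

Both members' barriers are counted from the reactant at its lowest located minimum; the barriers are given in electronic energy, in the gas phase; a gap is called only where it is larger than 1.0 kcal/mol; both levels use one set of geometries, optimised at B3LYP-D3(BJ)/def2-SVP.

The 2-chlorophenyl member comes to a barrier of 54.8 kcal/mol at M06-2X/def2-TZVP, the 3-methoxyphenyl member to one of 55.9 kcal/mol, a gap of 1.1 kcal/mol with the 2-chlorophenyl member as the lower.

At ωB97M-V/def2-TZVP, the 2-chlorophenyl member has a barrier of 53.1 kcal/mol and the 3-methoxyphenyl member one of 54.1 kcal/mol: the two lie 1.0 kcal/mol apart, too close to call.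

Set against M06-2X/def2-TZVP, ωB97M-V/def2-TZVP moves the 2-chlorophenyl member's barrier by -1.7 kcal/mol and the 3-methoxyphenyl member's by -1.8 kcal/mol; the gap, the 3-methoxyphenyl member's barrier less the 2-chlorophenyl member's, goes from +1.1 kcal/mol to +1.0 kcal/mol: a move of 0.1 kcal/mol.

Across 213 counted pairs of 178 reactions in this class, by size, the median move is 1.1 kcal/mol for a barrier and 0.1 kcal/mol for a gap, and eight gaps of ten move by 0.2 kcal/mol or less; 75 of the pairs have a gap that is called at M06-2X/def2-TZVP: at ωB97M-V/def2-TZVP the order is kept in 65 of these, turned round in none and too close to call in 10; the count takes in this pair too.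

Turning to a further pair of the class, the gap at M06-2X/def2-TZVP carries over to ωB97M-V/def2-TZVP as it is, within 0.2 kcal/mol in eight cases of ten; the barriers themselves move at least twice as far: 1.1 kcal/mol in the median against 0.1 kcal/mol; these numbers are on the change of level alone, not on how true either level is.

For this pair the gap's move is 0.1 kcal/mol: within the 0.2 kcal/mol that covers eight cases of ten; the pair's order, called at M06-2X/def2-TZVP, comes too close to call at ωB97M-V/def2-TZVP.

How often such an estimate holds was counted on some computed cases of the class; for further cases it may hold less often.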